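How high a barrier stands between the two anions of this step?

The step as drawn is `CC[C:3](=[O:7])[C:5](C(F)(F)F)([O-:1])[C:6](F)(F)F>>CC[C@@:3]([O-:7])([C:5](C(F)(F)F)=[O:1])[C:6](F)(F)F`.

As drawn, from left to right, this step is an alpha-ketol rearrangement of an alkoxide, a carbon group passing from the carbinol carbon to the carbonyl carbon.

Which bonds have to change? On the left, C5 carries the oxide oxygen O1 and two trifluoromethyl groups, one of them built on C6. Its neighbour C3 carries the ethyl group and the carbonyl oxygen O7. Comparing the two sides, C6-C3 forms and C5-C6 breaks. O1-C5 rises to a double bond, and C3-O7 drops to a single bond. The formal negative charge stands on O1 on the left and on O7 on the right.

How long are the two bonds that C6 shares at the saddle point? The optimised structure has lengths of 2.20 Å for C6-C3 and 2.44 Å for C5-C6 at the transition state. The ends of the path give the scale, with C5-C6 at 1.58 Å at the reactant end of the path and C6-C3 at 1.57 Å at the product end of the path.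

How far has each bond come? Here the bond orders are of Wiberg's kind, in the IAO basis and the charges are IAO charges. The saddle point carries a bond order of 0.31 for C6-C3 at the transition state and a bond order of 0.14 for C5-C6. In terms of progress, C6-C3 has made 35% of its change in bond order, while C5-C6 has made 84% of its change in bond order.

Which of the two bonds moves ahead of the other along the path, and does the change come in one stage or in two? Along the path C6-C3 lags behind C5-C6, and along the path the bonds change in one stage.

Where does the saddle point lie between the two ends? On average the two forming and breaking bonds stand at 60% of their change in bond order at the transition state, and the transition state is central.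

What happens to the charge on the travelling carbon and on the carbon that receives it? The calculation places 0.77 e on C6 at the reactant end of the path and 0.53 e on C6 at the transition state. The receiving end shows 0.36 e on C3 at the reactant end of the path and 0.29 e on C3 at the transition state.

Now the opening question can be settled. Unless something else is named, an energy here is an electronic energy at B3LYP-D3(BJ)/ma-def2-SVP (with p functions on hydrogen) in a conductor-like polarizable continuum model of water and a barrier is counted from the minimum at the reactant end of the path; the geometries were optimised in that medium too. The step has a barrier that comes to 26.2 kcal/mol above the minimum at the reactant end of the path, in electronic energy at B3LYP-D3(BJ)/ma-def2-SVP (with p functions on hydrogen) in a conductor-like polarizable continuum model of water.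

And where does the step end? Its last figure is a 10.9 kcal/mol reaction energy between the minima at the two ends of the path, in electronic energy at B3LYP-D3(BJ)/ma-def2-SVP (with p functions on hydrogen) in a conductor-like polarizable continuum model of water.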